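As a synthetic chemist I start with what sits on the reacting atoms in `CO[C:3](C)=[C:4]=O.FC(F)[CH:2]=[O:6]>>CO[C@@:3]1(C)[C:4](=O)[O:6][C@@H:2]1C(F)F`. On the left stands the ketene `CO[C:3](C)=[C:4]=O`. Its carbon C3 carries a methoxy group and a methyl group, so that carbon has no hydrogen on it. C3 is double-bonded to C4, and C4 has just one other neighbour, an oxygen, which is also double-bonded to it. The second partner is the aldehyde `[O:6]=[CH:2]C(F)F`. Its carbon C2 carries one hydrogen and a difluoromethyl group, and it is double-bonded to O6. Both fluorines stand on the carbon next to C2, and the oxygen of the methoxy group is bonded straight to C3. O6 has no substituent of its own.

As drawn, from left to right, this step is a [2+2] cycloaddition of a ketene with a carbonyl compound to a beta-lactone.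

Now for the bookkeeping. Every atom of both partners turns up in the product, so nothing is lost along the way. Two bonds form, and both run between the partners. C3-C2 is the new carbon-carbon bond, and C4-O6 is the new carbon-oxygen bond. Within the ketene, C3-C4 drops to a single bond. Within the aldehyde, C2-O6 drops to a single bond. The oxygen on C4 stays double-bonded to it, and that carbon becomes the carbonyl carbon of the product.

The product holds a four-membered ring of three carbons and one oxygen. Going round it by labels, C3 is joined to C2, C2 to O6, O6 to C4, and C4 back to C3. C3 keeps its methoxy group and its methyl group and now has four single bonds. C2 keeps its hydrogen and its difluoromethyl group. The carbon with the methoxy group therefore stands right beside the carbon with the difluoromethyl group. Each of these two ring carbons bears four different groups, and the product is drawn with a defined configuration at both.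

A bond's progress is the share made of its change in Wiberg bond order from end to end of the path; the energies, electronic, in the gas phase, at B3LYP-D3(BJ)/def2-SVP, count from the complex of the two partners. 18.1 kcal/mol up to the saddle point, -37.4 kcal/mol from end to end of the path. At the saddle point C3-C2 measures 2.23 Å (bond order 0.28) and C4-O6 measures 2.11 Å (bond order 0.23). On the mean the two forming bonds have come 25% of their way at the saddle point; the 342 steps of its class computed alike show a median of 34%, eight of ten between 29% and 41%: this step lies under the lower end of that span. Halved at the median of their reaction energies, -30.7 kcal/mol, these steps show a median of 32% at the saddle points of the more downhill half and of 36% in the other half: 4 points apart, the more downhill half the less far along, but step by step the tie is weak (a correlation of +0.33 between reaction energy and progress; under +0.50): in this class the two halves do not part clearly; this step is of the more downhill half. Beside two other classes computed alike, from the most downhill on, each with its median reaction energy and the median of how far the bonds have come at its saddle points: a loss of carbon dioxide from a dioxazolone to an isocyanate (the Lossen type), 65 steps: -46.0 kcal/mol, 45%; this step's class, 342 steps: -30.7 kcal/mol, 34%; a [2+2] cycloreversion of a beta-lactam to an alkene and an isocyanate, 34 steps: +13.8 kcal/mol, 66%. A next step of this step's class has 7 points to allow for around the class's median: eight of ten or more of its steps keep within that.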